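In `CC(=O)[C:2]#[N+:1][O-:8].CN(C)/[CH:5]=[CH:6]/C#N>>CC(=O)[C:2]1=[N:1][O:8][C@@H:5](N(C)C)[C@@H:6]1C#N` two bonds have to be made, C2-C6 and O8-C5, and none has to be broken outright. The step drawn here, read from left to right, is a 1,3-dipolar cycloaddition of a nitrile oxide to an alkene.

The nitrile oxide is `CC(=O)[C:2]#[N+:1][O-:8]`. Its chain of three atoms runs from C2 through N1 to O8: C2 is joined to N1 by a triple bond, N1 carries the formal positive charge, and O8, singly bonded to N1, carries the formal negative charge. Beyond this chain, C2 bears an acetyl group, attached through the carbonyl carbon. The alkene is `CN(C)/[CH:5]=[CH:6]/C#N`. Its double bond joins C5 and C6, and each of these carbons bears one hydrogen. C5 carries a dimethylamino group through its nitrogen, C6 carries a cyano group through its carbon, and the two groups stand trans across the double bond as drawn. In the drawn reaction the carbon end of the chain, C2, bonds to C6, the carbon with the cyano group, and the oxygen end, O8, bonds to C5, the carbon with the dimethylamino group. C2-N1 drops to a double bond, and C6-C5 drops to a single bond. N1-O8 is drawn single on both sides of the arrow. The product `CC(=O)[C:2]1=[N:1][O:8][C@@H:5](N(C)C)[C@@H:6]1C#N` holds a new five-membered ring of C2, N1, O8, C5 and C6, with both formal charges gone. In it C2 keeps the acetyl group, C5 bears O8 and the dimethylamino group, and C6 bears C2 and the cyano group; C5 and C6 are drawn as stereocentres.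

Gas phase, electronic energies, barriers from the complex of the two partners; the geometries come from B3LYP-D3(BJ)/def2-SVP. Counted from the separated molecules this step's barrier at M06-2X/def2-TZVP is 8.1 kcal/mol: the two first bind to a complex 8.8 kcal/mol below them, and it is from that complex that the climb to the saddle point starts; so the barriers here count from it. This step's barrier is 16.9 kcal/mol at M06-2X/def2-TZVP and 15.3 kcal/mol at ωB97M-V/def2-TZVP: it moves by -1.6 kcal/mol. Among the 1,474 steps of its class computed alike the median move is -2.7 kcal/mol; between -3.3 kcal/mol and -1.8 kcal/mol lie eight of ten: this step lies over the upper end of that span. The barrier at M06-2X/def2-TZVP with the class's median added came within 0.9 kcal/mol of the barrier at ωB97M-V/def2-TZVP in eight of ten or more of these steps: allow for as much on a next step of the class. On this step itself 16.9 kcal/mol with the median added gives 14.2 kcal/mol, 1.1 kcal/mol from the 15.3 kcal/mol at ωB97M-V/def2-TZVP: outside that allowance; without the median added the miss is 1.6 kcal/mol; this step is one of the 1,474 steps counted.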